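Let us put the structures on the board. In both reactions the aldehyde is `[O:2]=[CH:9]C1CCC1`, with a cyclobutyl ring on C9 and the carbonyl oxygen O2. Its partner is `C[CH:6]=[C:5]=O` in the methyl member and `O=[C:5]=[CH:6]F` in the fluoro member. We see the one change at C6: a methyl group there in one member, a fluorine in the other. C6 is itself a reacting atom, and C5 stands right next to it. We write the methyl reaction as `C[CH:6]=[C:5]=O.C1CC([CH:9]=[O:2])C1>>C[C@@H:6]1[C:5](=O)[O:2][C@H:9]1C1CCC1` and the fluoro reaction as `O=[C:5]=[CH:6]F.C1CC([CH:9]=[O:2])C1>>O=[C:5]1[C@H:6](F)[C@@H:9](C2CCC2)[O:2]1`. C6-C9 forms and C5-O2 forms. Each product as drawn holds a new four-membered ring beside the cyclobutyl ring.

What should the change do? The forecaster pictured O2 attacking C5, with negative charge building on C6 as C6 closes onto C9. The forecaster reasoned that fluorine would withdraw electron density from C6 by induction. It reasoned that C5 would then be more electrophilic and that the charge on C6 would be stabilised. The forecaster argued that a methyl group would do the opposite. The forecaster expected the fluoro member to have the lower barrier, and it guessed a figure for the gap.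

Unless something else is named, an energy here is an electronic energy at ωB97M-V/def2-TZVP on geometries from B3LYP-D3(BJ)/def2-SVP in the gas phase, and a barrier is counted from the separated molecules. The blind forecast that the fluoro member would have the lower barrier holds: the barrier in electronic energy above the separated molecules at ωB97M-V/def2-TZVP//B3LYP-D3(BJ)/def2-SVP in the gas phase for the methyl member, 22.0 kcal/mol, is higher than that for the fluoro member, 10.5 kcal/mol. On the size of the gap, the blind forecast of 3.0 kcal/mol for the gap by which the fluoro member would lie below the other, both barriers taken in electronic energy above the separated molecules at ωB97M-V/def2-TZVP//B3LYP-D3(BJ)/def2-SVP in the gas phase, came out 8.5 kcal/mol too small. In the calculation, the barrier in electronic energy above the separated molecules at ωB97M-V/def2-TZVP//B3LYP-D3(BJ)/def2-SVP in the gas phase of the methyl member lies 11.5 kcal/mol above that of the fluoro member.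

Now we look at each transition state. By bond order is meant the Wiberg bond order in the IAO basis, by charge the IAO charge, at B3LYP-D3(BJ)/def2-SVP. The group stands on C6. Our eye goes to C6-C9, the new bond at that atom. The share of its change in bond order that C6-C9 has made at the transition state of the fluoro member, 22%, is smaller than that at the transition state of the methyl member, 30%. We move along to C5, the neighbour, and to C5-O2, the new bond there. The share of its change in bond order that C5-O2 has made at the transition state of the methyl member, 51%, is larger than that at the transition state of the fluoro member, 40%. Placing each member on the path, the transition state of the fluoro member is early, while the transition state of the methyl member is central.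

How does charge sit on the two carbons? At the group's own atom, the charge on C6 at the transition state of the fluoro member, -0.05 e, is more positive than that at the transition state of the methyl member, -0.30 e. One atom along, the charge on C5 at the transition state of the methyl member, 0.44 e, is more positive than that at the transition state of the fluoro member, 0.41 e. The two members are about the same in the charge on C9 and the charge on O2, all at the transition state.

Then the end of the step. Computed for the two sides, the reaction energy in electronic energy between the separate, relaxed molecules of the two sides at ωB97M-V/def2-TZVP//B3LYP-D3(BJ)/def2-SVP in the gas phase for the methyl member, -36.0 kcal/mol, is higher than that for the fluoro member, -46.4 kcal/mol.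

Does the progress of C5-O2 at the transition state go along with the barrier in this pair?

In this pair the lower barrier in electronic energy above the separated molecules at ωB97M-V/def2-TZVP//B3LYP-D3(BJ)/def2-SVP in the gas phase goes with the smaller share of its change in bond order that C5-O2 has made at the transition state.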